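You want the bonds that have to be made and broken, and you read them off the labelled reaction: `[BH3-:4][NH3+:9].C[C:3](C)=[N:6]c1cccc(Cl)c1>>[BH2:4][NH2:9].C[CH:3](C)[NH:6]c1cccc(Cl)c1`. The step drawn here, read from left to right, is a transfer of two hydrogens from an amine borane to an imine. Which bonds are at stake? Two form, H9-N6 and H4-C3, and two break, H9-N9 and B4-H4. What are the two molecules on the left? You have the amine borane `[BH3-:4][NH3+:9]`, in which a single bond joins B4 to N9. Boron B4 carries three hydrogens, among them H4, and a formal negative charge. Nitrogen N9 carries three hydrogens, among them H9, and a formal positive charge. Its partner is the imine `C[C:3](C)=[N:6]c1cccc(Cl)c1`. In this molecule, C3-N6 is drawn as a double bond. C3 carries two methyl groups. N6 carries a benzene ring, and that ring has a chlorine in the meta position relative to the ring carbon bonded to N6. What is new on the right? In `C[CH:3](C)[NH:6]c1cccc(Cl)c1`, C3-N6 drops to a single bond, C3 now bears the former H4, and N6 now bears the former H9. In `[BH2:4][NH2:9]`, B4 and N9 bear two hydrogens each, and neither has a formal charge. Harmonic frequencies, geometries and energies all come from B3LYP-D3(BJ)/def2-SVP; ideal gases, 1 atm each, 298.15 K; both barriers are heights above the separated molecules; throughout this class two molecules meet at the saddle point. Three terms lead from the electronic barrier to the free energy of activation: zero-point energy, thermal enthalpy, and minus the temperature times the entropy, each as a change. A correction of +11.3 kcal/mol leads from this step's barrier of 5.4 kcal/mol in electronic energy to 16.7 kcal/mol in free energy. +13.5 kcal/mol is the entropy term by itself: where two molecules moved and turned freely, one unit does so at the saddle point, and the rest has become vibration. Four in five of 122 counted steps of the class show a correction from +9.2 kcal/mol to +11.7 kcal/mol, median +10.4 kcal/mol; this step's correction lies inside that range. Once 10.4 kcal/mol was added, the electronic barrier came within the margin, 1.3 kcal/mol, of the barrier in free energy in at least four of five counted steps; estimate a further step likewise. This step's own sum, 15.8 kcal/mol, misses the computed 16.7 kcal/mol by 0.9 kcal/mol: inside the margin. On the same geometries the more reliable ωB97M-V/def2-TZVP gives this step an electronic barrier of 12.5 kcal/mol.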